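The reactant of `[H]/N=[CH:1]/[CH:3](C)[C:4](=[O:5])[NH2:8]>>C[CH:3]=[C:4]=[O:5].[H]/N=[CH:1]/[NH2:8]` is one molecule with two functional groups on a single carbon: C3 bears the imine carbon C1, the amide carbonyl carbon C4, a methyl group and one hydrogen. C1 bears a double bond to the imine nitrogen, which carries a hydrogen of its own, and one further hydrogen. C4 bears the carbonyl oxygen O5 and the amide nitrogen N8, which carries two hydrogens. A carbon-nitrogen bond forms, a carbon-carbon bond breaks, a carbon-nitrogen bond breaks and a carbon-carbon single bond becomes a double bond: this step and the other members of its class, steps that start from one molecule, taken from two public data sets and computed anew, share this pattern of bonds. Of a structure only the changing bonds, and which of them have an atom in common, decide on membership; 10 non-hydrogen atoms is the largest member's size. In this step the N8-C1 bond forms, the C4-N8 bond breaks and the C3-C1 bond breaks. The C3-C4 bond rises to a double bond. At the saddle point, four of the five labelled atoms form a ring, and the remaining labelled atom lies outside it. One molecule gives two products. In methylketene, `C[CH:3]=[C:4]=[O:5]`, C4 now bears two double bonds and no nitrogen. In formamidine, `[H]/N=[CH:1]/[NH2:8]`, C1 now bears the amino nitrogen N8 in addition to its imine nitrogen. Gas phase, electronic energies, barriers from the minimum at the reactant end of the path; the geometries come from B3LYP-D3(BJ)/def2-SVP. At B3LYP/def2-SVP this step's barrier is 78.9 kcal/mol, at B3LYP-D3(BJ)/def2-SVP 78.5 kcal/mol: a move by -0.4 kcal/mol. That move has a median of -0.5 kcal/mol in its class (419 steps computed alike) and runs from -1.5 kcal/mol to +0.1 kcal/mol in eight of ten: this step lies inside that span. A small median move, -0.5 kcal/mol: the allowance is what to mind; take the barrier at B3LYP/def2-SVP of a next step computed alike and add the median of its class; the barrier at B3LYP-D3(BJ)/def2-SVP should lie within 1.0 kcal/mol of that: the sum lay that near in eight of ten or more of the steps counted. This step's own barriers, 78.9 kcal/mol at B3LYP/def2-SVP and 78.5 kcal/mol at B3LYP-D3(BJ)/def2-SVP, differ by 0.4 kcal/mol; with the median added the sum reads 78.4 kcal/mol and misses by 0.1 kcal/mol: within the allowance. The 419 steps counted include this step.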